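Let us put the step on the board and look at it slowly: `O=c1o[cH:2][cH:4][c:9](C(F)(F)F)[cH:8]1.[CH:6]#[CH:3]>>O=C1O[C@@H:2]2[CH:4]=[C:9](C(F)(F)F)[C@H:8]1[CH:6]=[CH:3]2`. Seeing these structures, the forecaster thought of the ring on the left as a diene that should be short of electrons. It reasoned that the carbonyl, the ring oxygen and the trifluoromethyl group on C9 would all pull density out of that ring.

The step drawn here, read from left to right, is a Diels-Alder reaction of a 2-pyrone with an alkyne. Partner A is `O=c1[cH:8][c:9](C(F)(F)F)[cH:4][cH:2]o1`, which bears C2, C4, C8 and C9, and partner B is `[CH:6]#[CH:3]`, which bears C3 and C6.

We can read the rest off the drawing. C2-C3 closes at the carbon beside the ring oxygen, and C8-C6 closes at the carbon beside the carbonyl carbon. The ring oxygen and the carbonyl carbon stay in place as a bridge in the product, and C9-C4 gains double-bond character, while C4-C2 and C8-C9 become single bonds and C6-C3 drops from a triple to a double bond.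

Now back to the forecaster's line of thought. The forecaster argued that partner B, with no substituent, would offer no strong electronic match to partner A. It reasoned that partner A would also have to give up its delocalization at C2 and C8. The forecaster expected both points to push the barrier up.

Then it turned to the geometry. It assumed that partner B and a mildly polarized partner A would give two forming bonds of similar length. The forecaster expected C2 to be the more electrophilic end. It reasoned that C2-C3 should then be somewhat shorter than C8-C6. It thought that the neighbours of C8 would keep C8-C6 the longer of the two. Both distances should lie beyond a full bond and inside van der Waals contact, and the forecaster judged that the transition state would be central.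

So let us go to the saddle point itself, where the optimised structure carries a single imaginary frequency of 526i cm-1. We begin at the carbonyl end, with a C8-C6 distance of 2.25 Å at the transition state. The forecast of 2.28 Å for C8-C6 is 0.03 Å longer than the calculated value and counts as a hit. On the side of the ring oxygen we find a C2-C3 distance of 2.22 Å. The forecast of 2.18 Å for C2-C3 is 0.04 Å shorter than the calculated value and counts as a hit. For comparison we look at the finished bonds, with a C8-C6 distance of 1.53 Å at the product end of the path and a C2-C3 distance of 1.52 Å.

The next question needs one definition: by bond order is meant the Wiberg bond order in the IAO basis, at B3LYP-D3(BJ)/def2-SVP. How far along are the two forming bonds? At the saddle point we read C8-C6 with a bond order of 0.32 at the transition state and C2-C3 with a bond order of 0.33. Inside the ring of partner A the calculation shows C9-C4 with a bond order of 1.41, C8-C9 with a bond order of 1.38 and C4-C2 with a bond order of 1.38. Partner B contributes C6-C3 with a bond order of 2.54. The two forming bonds have made 33% of their change in bond order on average. The blind forecast that the transition state would be central does not hold: this is an early transition state. Over the whole path, along the path the bonds change in one stage, and along the path C2-C3 and C8-C6 change together.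

On the orbital side of the board, the gap from the HOMO of partner A to the LUMO of partner B at B3LYP-D3(BJ)/def2-SVP, 8.2 eV, is larger than the gap from the HOMO of partner B to the LUMO of partner A at B3LYP-D3(BJ)/def2-SVP, 5.5 eV.

Now to the cost of reaching this structure. What follows is electronic energy with zero-point energy at ωB97X-D/def2-SVP on geometries from B3LYP-D3(BJ)/def2-SVP in the gas phase wherever nothing else is named, with each barrier counted from the separated molecules. Splitting the climb into what each partner pays and what the two get back, the 19.6 kcal/mol of electronic energy to distort partner A, the 11.0 kcal/mol of electronic energy to distort partner B and the electronic interaction energy of -12.9 kcal/mol between them add up to the barrier of 17.7 kcal/mol in electronic energy above the separated molecules at B3LYP-D3(BJ)/def2-SVP in the gas phase. Across the whole step we write down a -41.4 kcal/mol reaction energy in electronic energy with zero-point energy between the separate, relaxed molecules of the two sides at ωB97X-D/def2-SVP//B3LYP-D3(BJ)/def2-SVP in the gas phase. For the climb itself, the calculation arrives at a 22.1 kcal/mol barrier in electronic energy with zero-point energy above the separated molecules at ωB97X-D/def2-SVP//B3LYP-D3(BJ)/def2-SVP in the gas phase. The blind forecast of 30.0 kcal/mol for the barrier in electronic energy with zero-point energy above the separated molecules at ωB97X-D/def2-SVP//B3LYP-D3(BJ)/def2-SVP in the gas phase lies 7.9 kcal/mol over the calculated value.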